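Which groups stand on the reacting atoms? The drawing has to answer that before anything else: `C[c:6]1[n:11][cH:4][cH:5][n:7][n:3]1.CS/[CH:9]=[CH:2]/C>>CS[C@@H:9]1[C@@H:5]2[CH:4]=[N:11][C@@:6](C)([N:3]=[N:7]2)[C@H:2]1C`. On the left, the ring carries a methyl group on C6, and C6 stands between N3 and N11. C5 and C4 are neighbours, and each bears only a hydrogen. N3 and N7 are neighbours too, and neither bears a substituent. In the open-chain partner, C9 carries the methylthio group and C2 carries a methyl group, and a double bond joins the two.

On the right, two new bonds have formed, C6-C2 and C5-C9, and C2-C9 has dropped to a single bond. C5 and C6 are now linked in three ways: through N7 and N3, through C4 and N11, and through C9 and C2. N3-N7 and N11-C4 are drawn as double bonds there.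

The step drawn here, read from left to right, is a Diels-Alder reaction of an azine with an alkene.

What would one expect from these structures alone? The forecaster reasoned that the ring would be electron-poor. It judged C6, between two ring nitrogens, to be the most electrophilic carbon. The forecaster expected C2 to carry the nucleophilic character of the alkene. It expected C9 to become positively polarized as the sulfur lone pair fed the double bond. From that matching, the forecaster expected C6-C2 to change before C5-C9. The forecaster reasoned that two neutral partners should give no zwitterionic intermediate, and that the path would run in a single stage. The transition state should sit roughly midway along the path. The forecaster reasoned that the methyl groups on C6 and C2 would raise the barrier somewhat. It thought sulfur a weaker donor than oxygen would be, and it concluded that the reaction would not be very fast.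

What has to be known to test all this? At the least, how high the path climbs, where its top lies, and how C6-C2 and C5-C9 move. Any height needs its terms stated, so those come now. What follows is electronic energy at B3LYP-D3(BJ)/def2-SVP in the gas phase wherever nothing else is named, with each barrier counted from the complex of the two partners. Bond orders are Wiberg bond orders in the IAO basis.

Now the path, taken from the reactant end. How far apart do C6 and C2, and C5 and C9, stand near the start?

3% into the stretch of the path in which the bonds change, the electronic energy at B3LYP-D3(BJ)/def2-SVP in the gas phase stands at 12.5 kcal/mol above the complex of the two partners; C6-C2 is 2.58 Å long (bond order 0.06), C5-C9 is 2.64 Å long (0.05).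

Where is the top of the climb, and how high does it stand? The transition state comes at 55% of the stretch of the path in which the bonds change. The calculation finds a barrier in electronic energy above the complex of the two partners at B3LYP-D3(BJ)/def2-SVP in the gas phase that comes to 29.1 kcal/mol. Beside it stands a barrier in electronic energy above the complex of the two partners at ωB97M-V/def2-TZVP//B3LYP-D3(BJ)/def2-SVP in the gas phase that comes to 29.7 kcal/mol.

On the height, the blind forecast of 22.0 kcal/mol for the barrier in electronic energy above the complex of the two partners at B3LYP-D3(BJ)/def2-SVP in the gas phase came out 7.1 kcal/mol too low. The blind forecast that the transition state would be central holds: judged by how far the bond changes have come, the transition state is central.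

Does the path pause at an intermediate anywhere? The forecast that the path would run in one stage holds: the path runs in one stage.

And the sequence of the two new bonds? C6-C2 is half changed at 56% of the stretch of the path in which the bonds change; C5-C9 is half changed at 60% of that stretch. The blind forecast that C6-C2 would change before C5-C9 along the path stays open: the calculation does not settle it.

What do the same two distances look like once the top lies behind? 77% into the stretch of the path in which the bonds change, the electronic energy at B3LYP-D3(BJ)/def2-SVP in the gas phase stands at 21.7 kcal/mol above the complex of the two partners; C6-C2 is 1.85 Å long (bond order 0.72), C5-C9 is 1.92 Å long (0.68). The point at 77% of that stretch is not the path's end: its energy stands 23.0 kcal/mol above the minimum at the product end of the path. The whole step comes to a -1.3 kcal/mol reaction energy in electronic energy between the minima at the two ends of the path at B3LYP-D3(BJ)/def2-SVP in the gas phase. For steps of this kind the more reliable ωB97M-V/def2-TZVP puts the reaction energy about 6 kcal/mol lower than B3LYP-D3(BJ)/def2-SVP does, which would make it about -7 kcal/mol for this step.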